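What can be read off the drawing before any number is asked for? The first reaction is `CC[C:9](C)=[N+:7]=[N-:1].COC(=O)CC[C:2]#[CH:3]>>CC[C@@:9]1(C)[N:7]=[N:1][C:2](CCC(=O)OC)=[CH:3]1`. The diazo carbon C9 bears a methyl and an ethyl group. Of the two alkyne carbons, C3 carries a hydrogen, and C2 carries a chain of two methylene groups that ends in an ester group bound through its carbonyl carbon. C9-C3 and N1-C2 form, and a ring of five atoms closes from C9, N7, N1, C2 and C3. The second reaction starts from the same diazo compound and from `[CH:3]#[C:2]CCOC(C)=O`. Its chain has the same two methylene groups on C2, and the ester group now hangs on them through its oxygen. The two members are called (methoxycarbonyl)methyl and acetoxymethyl, after the group that hangs on the methylene next to C2.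

Where does the change stand relative to the reacting atoms? It stands on no atom that gains a bond, and on no neighbour of one: two methylene groups lie between C2 and the point of difference. A change at that distance raises a plain question: does it reach the barrier at all?

The forecaster reasoned that the two methylene groups would insulate both ester groups from the alkyne. It expected the inductive pull of each group to be weak at the triple bond. It thought the oxygen-bound ester should withdraw somewhat more strongly than the carbon-bound one. The forecaster concluded that the two barriers should be about the same, and that the acetoxymethyl member should have the very slightly lower one.

Unless something else is named, an energy here is an electronic energy at ωB97M-V/def2-TZVP on geometries from B3LYP-D3(BJ)/def2-SVP in the gas phase and a barrier is counted from the separated molecules. Now the two barriers. The blind forecast that the two barriers would come out about the same does not hold: the barrier in electronic energy above the separated molecules at ωB97M-V/def2-TZVP//B3LYP-D3(BJ)/def2-SVP in the gas phase for the (methoxycarbonyl)methyl member, 11.0 kcal/mol, is higher than that for the acetoxymethyl member, 9.7 kcal/mol. The blind forecast of 0.4 kcal/mol for the gap between the two barriers in electronic energy above the separated molecules at ωB97M-V/def2-TZVP//B3LYP-D3(BJ)/def2-SVP in the gas phase came out 0.9 kcal/mol too small.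

What has to be known next is the difference itself, stated from one member to the other. The barrier in electronic energy above the separated molecules at ωB97M-V/def2-TZVP//B3LYP-D3(BJ)/def2-SVP in the gas phase of the acetoxymethyl member lies 1.3 kcal/mol below that of the (methoxycarbonyl)methyl member.

A barrier alone leaves the transition state unexamined, and that comes next. The charges are IAO charges and the bond orders are of Wiberg's kind, in the IAO basis, at B3LYP-D3(BJ)/def2-SVP. The chain stands on C2, and the new bond there is N1-C2; at the other end of the alkyne, C9-C3 closes. How far have these two bonds come in each member, what charges sit on the four atoms that carry them, and how evenly do they change? The two members are about the same in the mean share of their change in bond order that the two forming bonds have made, the charge on C9, the charge on N1, the charge on C3, the charge on C2 and the synchronicity, all at the transition state. And where on the path does the saddle point lie? The transition state is early in both members.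

That leaves the end of the step. Each product holds a ring with a double bond between N7 and N1 and another between C2 and C3. What energy separates that ring from the starting molecules? The reaction energy in electronic energy between the separate, relaxed molecules of the two sides at ωB97M-V/def2-TZVP//B3LYP-D3(BJ)/def2-SVP in the gas phase for the (methoxycarbonyl)methyl member, -60.4 kcal/mol, is higher than that for the acetoxymethyl member, -61.6 kcal/mol.

One check remains: the same two barriers at the level that supplied the geometries. The barrier in electronic energy above the separated molecules at B3LYP-D3(BJ)/def2-SVP in the gas phase for the acetoxymethyl member, 5.3 kcal/mol, is lower than that for the (methoxycarbonyl)methyl member, 6.6 kcal/mol.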